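`C[C:2](=[O:7])[O:5][C@H:3](C#N)[CH3:4]`

At the saddle point the reacting atoms H4, C4, C3, O5, C2 and O7 form a ring of six atoms. The reactant `CC(=O)O[C@@H](C)C#N`, with labels `C[C:2](=[O:7])[O:5][C@H:3](C#N)[CH3:4]`, is an acetate ester whose alkyl carbon C3 carries a cyano group and the methyl carbon C4. The carbonyl oxygen O7 and the ester oxygen O5 both sit on C2, and H4 is one of the hydrogens on C4. The products are `C[C:2](=[O:5])[OH:7]` and `[CH2:4]=[CH:3]C#N`. Reading the drawn structures from one side to the other gives the bond changes. H4-O7 forms and H4-C4 breaks, which moves the hydrogen from carbon to the carbonyl oxygen. C3-O5 breaks and releases the acetate fragment from the carbon chain. C4-C3 rises to a double bond, O5-C2 rises to a double bond, and C2-O7 drops to a single bond. The two oxygens of the ester group thus exchange their roles in the acid.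

The saddle point and the minima on both sides were optimised at B3LYP-D3(BJ)/def2-SVP; the two other levels are single points on those geometries. How high is the barrier of this elimination, and by how much does the number differ between the levels? One convention applies to the energies: unless something else is named, an energy here is an electronic energy at B3LYP-D3(BJ)/def2-SVP in the gas phase, and a barrier is counted from the reactant at its lowest located minimum.

The shifts come before the barriers. For the M06-2X level the computed result is this: set against B3LYP-D3(BJ)/def2-SVP, M06-2X/6-311+G(d,p)//B3LYP-D3(BJ)/def2-SVP raises the barrier, counted from the reactant at its lowest located minimum, by 8.2 kcal/mol, both in electronic energy in the gas phase. For the remaining level, set against B3LYP-D3(BJ)/def2-SVP, ωB97X-D/def2-TZVP//B3LYP-D3(BJ)/def2-SVP raises the barrier, counted from the reactant at its lowest located minimum, by 5.6 kcal/mol, both in electronic energy in the gas phase.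

The barriers themselves are taken in the same sequence of levels. In the calculation, on the geometries optimised at B3LYP-D3(BJ)/def2-SVP, the saddle point's and those of the minima on both sides, the barrier in electronic energy above the reactant at its lowest located minimum in the gas phase comes to 47.2 kcal/mol at B3LYP-D3(BJ)/def2-SVP, 55.5 kcal/mol at M06-2X/6-311+G(d,p) and 52.8 kcal/mol at ωB97X-D/def2-TZVP.

What does the step cost between the separate molecules of the two sides? The geometry's own level yields a reaction energy of 16.8 kcal/mol in electronic energy between the separate, relaxed molecules of the two sides at B3LYP-D3(BJ)/def2-SVP in the gas phase. The single points on the same structures give a reaction energy of 15.4 kcal/mol in electronic energy between the separate, relaxed molecules of the two sides at M06-2X/6-311+G(d,p)//B3LYP-D3(BJ)/def2-SVP in the gas phase. The third value is a reaction energy of 14.6 kcal/mol in electronic energy between the separate, relaxed molecules of the two sides at ωB97X-D/def2-TZVP//B3LYP-D3(BJ)/def2-SVP in the gas phase.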